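Step notes, starting from the groups on the reacting atoms as drawn: `COC(=O)[CH2:3][C:1]1([O:6][C:5](SC)=[S:8])CCC1>>COC(=O)[CH:3]=[C:1]1CCC1.CS[C:5](=[O:6])[SH:8]`. As drawn, from left to right, this step is a Chugaev elimination. C1 is a member of a cyclobutane ring, and its other two bonds go to O6 and to C3. C3 is a methylene carbon, with H3 as one of its two hydrogens, and it bears the methyl ester group. O6 links C1 to C5. C5 carries S8 as a thiocarbonyl sulfur, and a methylthio group as well. The reactant is this single molecule; the product side has two molecules. H3 passes from C3 to S8: H3-C3 breaks, and H3-S8 is the new bond. C1-O6 breaks too, which separates the ring carbon from the C5 fragment. One product is an unsaturated methyl ester: C3-C1 rises to a double bond, which lies outside the cyclobutane ring, and C3 holds one hydrogen beside the ester group. The other product is built around C5, with the methylthio group on it: O6-C5 rises to a double bond, C5-S8 drops to a single bond, and S8 carries the former H3 as a thiol hydrogen. Both levels are run on one set of geometries, from B3LYP-D3(BJ)/def2-SVP; a reaction energy is the difference between the separate, relaxed molecules of the two sides; electronic energies in the gas phase are used throughout. This step's reaction energy reads 15.0 kcal/mol at M06-2X/def2-TZVP and 14.3 kcal/mol at ωB97M-V/def2-TZVP; the shift is -0.7 kcal/mol. Within the class, over 224 counted steps, the same change of level shifts the reaction energy by -0.8 kcal/mol in the median, by -1.3 kcal/mol to -0.3 kcal/mol in eight of ten; this step, one of those counted, lies inside that span. For a further step of this class, the estimate of the reaction energy at ωB97M-V/def2-TZVP is the value at M06-2X/def2-TZVP less 0.8 kcal/mol, with a margin of 0.5 kcal/mol (how far that span reaches from its median); it is the shift's spread that the margin measures: how near either level comes to the true value is another matter; 0.5 kcal/mol of margin on a median of 0.8 kcal/mol is more than half: what carries to a further step is the direction of the shift more than its size. Applied to this step, the rule turns 15.0 kcal/mol into 14.2 kcal/mol (less 0.8 kcal/mol); the value computed at ωB97M-V/def2-TZVP is 14.3 kcal/mol, a gap of 0.1 kcal/mol, inside the margin; the rule aside, 0.7 kcal/mol separates the value at M06-2X/def2-TZVP from the value at ωB97M-V/def2-TZVP.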